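Two bonds have to be made in `c1ccc([C:4]#[N+:5][S-:1])cc1.c1cc([CH:3]=[CH2:7])cs1>>c1ccc([C:4]2=[N:5][S:1][C@H:3](c3ccsc3)[CH2:7]2)cc1`: C4-C7 and S1-C3. Nothing has to be broken outright, and no atom leaves either molecule. C4-N5 drops from a triple to a double bond, and C7-C3 drops to a single bond. C4 keeps its phenyl ring, C3 keeps its thiophene ring, and C7 is the methylene end of the alkene. On the left, N5 carries a formal plus charge and S1 a formal minus charge; on the right, both formal charges are gone. The product as drawn holds a five-membered ring, with sulfur bonded to nitrogen.

The step drawn here, read from left to right, is a 1,3-dipolar cycloaddition of a nitrile sulfide to an alkene.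

Now let us turn to the energies. We have one set of structures: the saddle point and the minima on both sides were optimised at B3LYP-D3(BJ)/def2-SVP, and every other level here is a single point on those structures. The level is B3LYP-D3(BJ)/def2-SVP in the gas phase, the energies are given in electronic energy and a barrier is counted from the separated molecules, unless something else is named. How high does the saddle point stand at the geometry's own level? What does each of the other two levels give for this same saddle point, and what shift does each carry against the geometry's own level? And what is the reaction energy in each case?

We begin with the geometry's own level, where the calculation gives a barrier of 3.7 kcal/mol at B3LYP-D3(BJ)/def2-SVP in the gas phase, in electronic energy, above the separated molecules. For the whole step we write down a reaction energy of -42.2 kcal/mol at B3LYP-D3(BJ)/def2-SVP in the gas phase, in electronic energy, between the separate, relaxed molecules of the two sides.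

Now we take M06-2X/6-311+G(d,p) as the next single point. The board then carries a barrier of 9.1 kcal/mol at M06-2X/6-311+G(d,p)//B3LYP-D3(BJ)/def2-SVP in the gas phase, in electronic energy, above the separated molecules. Beside it goes a reaction energy of -45.7 kcal/mol at M06-2X/6-311+G(d,p)//B3LYP-D3(BJ)/def2-SVP in the gas phase, in electronic energy, between the separate, relaxed molecules of the two sides. With B3LYP-D3(BJ)/def2-SVP as the reference, M06-2X/6-311+G(d,p)//B3LYP-D3(BJ)/def2-SVP gives a barrier, counted from the separated molecules, that is 5.4 kcal/mol higher, in electronic energy in the gas phase.

The remaining single point uses ωB97M-V/def2-TZVP. Its column on the board carries a barrier of 8.9 kcal/mol at ωB97M-V/def2-TZVP//B3LYP-D3(BJ)/def2-SVP in the gas phase, in electronic energy, above the separated molecules. Beneath that we write a reaction energy of -50.4 kcal/mol at ωB97M-V/def2-TZVP//B3LYP-D3(BJ)/def2-SVP in the gas phase, in electronic energy, between the separate, relaxed molecules of the two sides. With B3LYP-D3(BJ)/def2-SVP as the reference, ωB97M-V/def2-TZVP//B3LYP-D3(BJ)/def2-SVP gives a barrier, counted from the separated molecules, that is 5.2 kcal/mol higher, in electronic energy in the gas phase.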